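`C[C@:4]1(F)[CH:1]=[CH:7][O:2]1`

The bonds at stake, O2-C4, O2-C7, C1-C4 and C7-C1, are the four bonds of the ring in `C[C@:4]1(F)[CH:1]=[CH:7][O:2]1>>C/[C:4](F)=[CH:1]\[CH:7]=[O:2]`. The reactant holds a four-membered ring, and the product is an open chain. O2-C4 breaks. O2-C7 rises to a double bond, C1-C4 rises to a double bond, and C7-C1 drops to a single bond. The step drawn here, read from left to right, is a four-electron ring opening of a 2H-oxete.

The groups are few. C4 bears a methyl group and a fluorine atom and is the saturated ring carbon bonded to O2, while C1 and C7 each bear one hydrogen. In the product, C4 carries both groups on its double bond to C1, and C7 is the aldehyde carbon with O2 as its oxygen. Every bond of the ring has to change, and this raises several questions. What length does O2-C4 reach at the saddle point? What happens at the same point to the three other bonds of the ring?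

For the bond that breaks, the optimised structures have O2-C4 measuring 1.47 Å at the reactant end of the path and O2-C4 measuring 2.02 Å at the transition state. The charges are IAO charges and the bond orders are of Wiberg's kind, in the IAO basis, at B3LYP-D3(BJ)/def2-SVP. How far has each of the four bonds come at this geometry? The bonds that end up double show a bond order of 1.39 for O2-C7 at the transition state and a bond order of 1.19 for C1-C4. The bond that ends up single shows a bond order of 1.50 for C7-C1, and the bond that breaks shows a bond order of 0.43 for O2-C4. O2-C4 has made 55% of its change in bond order. Where on the path does this point lie, and does the change come in one sweep? The saddle point is central, and along the path the bonds change in one stage.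

How is charge shared between the two atoms that part? The calculation places -0.39 e on O2 at the reactant end of the path and -0.45 e on O2 at the transition state. For the carbon end of the bond, it places 0.51 e on C4 at the reactant end of the path and 0.50 e on C4 at the transition state.

How high is the climb, and where does the step end? Energies are given in electronic energy at ωB97X-D/def2-TZVP//B3LYP-D3(BJ)/def2-SVP in the gas phase, unless something else is named, and a barrier is counted from the reactant at its lowest located minimum. The ring opening comes out with a 22.7 kcal/mol barrier in electronic energy above the reactant at its lowest located minimum at ωB97X-D/def2-TZVP//B3LYP-D3(BJ)/def2-SVP in the gas phase. The step ends at `C/C(F)=C\C=O`, with a -23.7 kcal/mol reaction energy in electronic energy between the separate, relaxed molecules of the two sides at ωB97X-D/def2-TZVP//B3LYP-D3(BJ)/def2-SVP in the gas phase.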